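Let us look at what is drawn before anything changes. You have two molecules. The small one is `[H]/[C-:9]=[O+:6]\[H]`: a carbon, C9, with one hydrogen and a formal negative charge, joined by a double bond to an oxygen, O6, that carries a hydrogen and a formal positive charge. With labels it is written `[H]/[C-:9]=[O+:6]\[H]`. The other molecule is `COC(N)O`, with labels `C[O:5][CH:1](N)O`. What sits on its central carbon C1? Four things: the methoxy oxygen O5, an amino group, a hydroxyl group and the hydrogen H1.

Which of several like atoms carries a label into the next step is our convention, no finding; otherwise an atom keeps its label throughout. From the first structure to the last, by the labels: C9-H1, C1-C9, C1-O6 and C9-O5 are there at the end and were not at the start; C1-H1, C1-O5 and C9-O6 were there at the start and are not at the end.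

That leaves you with questions. Which of these changes belongs to which step? What molecule stands between the two ends? How high is each barrier, and how far has each bond come at its saddle point?

Take the first step. In step 1 C9-H1 and C1-C9 form and C1-H1 breaks. Read that off the drawings: in the reactants H1 sits on C1; in the product it sits on C9, and C9 itself is bonded to C1. The product is one molecule, `COC(N)(O)CO`, with labels `C[O:5][C:1](N)(O)[CH2:9][OH:6]`. Count the neighbours of C9. In the reactant it has two, a hydrogen and O6; in the product it has four, two hydrogens, O6 and C1. What has become of the formal charges? They are gone: C9 is a methylene carbon, O6 is the oxygen of a plain hydroxyl group, and C9-O6, drawn double in the reactant, drops to a single bond in the product. C1 has traded its hydrogen for a hydroxymethyl group and keeps O5, the amino group and its hydroxyl group.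

How high is the barrier? You need the conventions to hand.

A barrier counts from the side before its step, each molecule optimised on its own; all energies are electronic energies, without zero-point or thermal corrections, at B3LYP-D3/TZVP in the gas phase. From the RGD1 data set come the energies, at B3LYP-D3/TZVP; from us the bond orders and charges, at B3LYP-D3(BJ)/def2-SVP on its geometries; the set tied each saddle point to its reaction by a trained classifier and reports no path followed from any of them at a DFT level. The data set lists step 2 in the opposite direction: there the side told here as the reactant is listed as the product, and the barrier told here is counted from the data set's own energies of the saddle point and of that side.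

With that said, the calculation finds a barrier of 8.8 kcal/mol for step 1. Beside it stands a reaction energy of -71.0 kcal/mol for step 1. For the way back you have a reverse barrier of 79.8 kcal/mol for step 1.

Now the saddle point itself. Three of the reacting atoms, C1, H1 and C9, form a ring there, and O6 stands outside it. Where is H1 in that ring? The optimised structure has lengths of 1.22 Å for C9-H1 and 2.37 Å for C1-C9 and 1.41 Å for C1-H1 at the saddle point of step 1. A word on terms: by bond order is meant the Wiberg bond order in the IAO basis, by charge the IAO charge, at B3LYP-D3(BJ)/def2-SVP on the data set's geometries. On that scale you find a bond order of 0.61 for C9-H1 at the saddle point of step 1, a bond order of 0.33 for C1-H1 and a bond order of 0.40 for C1-C9. The carbon-oxygen bond outside the ring shows a bond order of 1.17 for C9-O6.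

Turn to the second step. Its reactant is `C[O:5][C:1](N)(O)[CH2:9][OH:6]`, and you look at two neighbouring carbons, each with an oxygen: C1 bears the methoxy oxygen O5, C9 bears the hydroxyl oxygen O6. In step 2 C1-O6 and C9-O5 form and C1-O5 and C9-O6 break. What does that do to the drawing? Compare reactant and product: the two oxygens have changed places. The product is `COCC(N)(O)O`, with labels `C[O:5][CH2:9][C:1](N)(O)[OH:6]`. O5 with its methyl group sits on C9, and O6 with its hydrogen sits on C1. Count the neighbours of C9 in this product: two hydrogens, C1 and O5. C1 carries the amino group, two hydroxyl groups and C9. The carbon-carbon bond stays as drawn, and both molecules are open chains made of one set of atoms, which is what you call isomers.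

At the saddle point the four reacting atoms, C1, O5, C9 and O6, form a ring of four atoms. How are the two oxygens placed in it? The computed geometry has lengths of 2.19 Å for C1-O5 and 1.90 Å for C9-O6 and 2.19 Å for C1-O6 and 1.89 Å for C9-O5 at the saddle point of step 2. At C1 the bond orders come as a bond order of 0.15 for C1-O5 and a bond order of 0.17 for C1-O6. At C9 you find a bond order of 0.45 for C9-O6 and a bond order of 0.42 for C9-O5. And the barrier? It comes out as a barrier of 70.1 kcal/mol for step 2. The step has a reaction energy of -3.2 kcal/mol for step 2. For the way back there is a reverse barrier of 73.3 kcal/mol for step 2.

You have reached the last structure. What does the profile look like when the two steps are laid end to end?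

No number here says that a molecule would take this road. Each step stands in the data set as an entry of its own, and we have laid them end to end: one entry's product is the next entry's reactant, and its energies in the two entries agree within 0.05 kcal/mol.

Keep that in mind and place the points on one scale. You find the product of step 1 lying 71.0 kcal/mol below the starting molecules. On the steps themselves: step 2 has the largest barrier, 70.1 kcal/mol, which is also the largest rise to any later saddle point: judged by electronic energy, it is the slowest step of this chain. Note this as well: the highest point of this chain, the saddle point of step 1, does not belong to its slowest step: the largest barrier is step 2's. As for height, no point of this chain lies higher than the saddle point of step 1, 8.8 kcal/mol above the starting molecules. As for the second saddle point, step 2's barrier, 70.1 kcal/mol, is counted from the product of step 1, which lies 71.0 kcal/mol below the starting molecules: so the saddle point of step 2 lies 0.9 kcal/mol below the starting molecules. And for the last structure: the end of this chain lies 74.2 kcal/mol below the starting molecules.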